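Across `COC(=O)O[C:8]1=[CH:4][O:3][C:1]1(C)C>>COC(=O)O[C:8]([CH:4]=[O:3])=[C:1](C)C`, O3-C1 breaks, O3-C4 rises to a double bond, C8-C1 rises to a double bond and C4-C8 drops to a single bond, with no bond forming between atoms that were apart in the reactant. The reactant is a four-membered ring of one oxygen and three carbons, with one carbon-carbon double bond inside the ring. Its ring atoms run O3, C4, C8, C1 in that order. O3 is an ether oxygen that joins the alkene carbon C4 to the saturated carbon C1. C4 and C8 are the two alkene carbons: C4 carries one hydrogen, and C8 carries a methyl carbonate group, attached through one of the carbonate oxygens. The carbonate carbon bears a carbonyl oxygen and a methoxy group. C1 is the saturated ring carbon, and it bears two methyl groups. The product has no ring: C4 is now an aldehyde carbon with O3 as its carbonyl oxygen, and C1 is now an alkene carbon.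

A card (a summary in numbers, counted over reactions of one class) of this reaction's class rests on 58 reactions that we have computed ourselves; each is, as drawn, a four-electron ring opening of a 2H-oxete; they all start from 2H-oxete, 3-methyl-2H-oxete, or a 2,2-dimethyl-2H-oxete with a group at position 3. At ωB97M-V/def2-TZVP//B3LYP-D3(BJ)/def2-SVP in the gas phase, all energies are electronic; a barrier counts from the minimum at the reactant end of the path. 27.9 kcal/mol is the card's median barrier, and 25.6 kcal/mol to 30.1 kcal/mol holds eight of ten of its barriers. With each member left out in turn, the median of the others misses its barrier by 1.4 kcal/mol on the mean and comes within two kcal/mol for 76% of them. The card's estimate for this reaction, made without it, comes to 28.0 kcal/mol. The calculation on this reaction itself puts the barrier at 27.0 kcal/mol. The range of eight in ten of the card's barriers has this one inside it. The estimate came out 1.0 kcal/mol too high, a miss smaller than the card's mean error of 1.4 kcal/mol. At the saddle point, O3-C1: between 2.06 Å and 2.12 Å in eight of ten of the card's reactions, 2.09 Å by the card's estimate, 2.08 Å in the calculation.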